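`Clc1ccc([C:3]#[N+:5][S-:4])cc1.c1csc([C:2]#[CH:8])c1`

Two groups stand right at the reacting atoms in this drawing: a para-chlorophenyl ring on C3, and on C2 a thiophene ring, joined through the carbon next to its sulfur. The whole step, as drawn, is `Clc1ccc([C:3]#[N+:5][S-:4])cc1.c1csc([C:2]#[CH:8])c1>>Clc1ccc(-[c:3]2[n:5][s:4][c:2](-c3cccs3)[cH:8]2)cc1`.

The step drawn here, read from left to right, is a 1,3-dipolar cycloaddition of a nitrile sulfide to an alkyne.

The left-hand molecule, `[S-:4][N+:5]#[C:3]c1ccc(Cl)cc1`, carries a chain of three atoms on its benzene ring: C3, N5 and S4. The chlorine stands on that ring directly across from the carbon that bears C3. C3 is tied to N5 by a triple bond, N5 carries a formal plus charge and S4 a formal minus charge, and S4 is the open end of the chain, bonded to N5 alone. The other molecule, `[CH:8]#[C:2]c1cccs1`, is an ethynylthiophene: C2 and C8 are joined by a triple bond, C2 bears the thiophene ring and C8 bears one hydrogen. The right-hand side is one molecule, `Clc1ccc(-[c:3]2[cH:8][c:2](-c3cccs3)[s:4][n:5]2)cc1`, an isothiazole with a five-membered ring of C3, N5, S4, C2 and C8. Two bonds are new: C3-C8 forms, tying the nitrile carbon to the alkyne carbon with the hydrogen, and S4-C2 forms, tying the sulfur to the alkyne carbon with the thiophene ring. Neither triple bond remains as drawn: C3-N5 and C8-C2 are both ring bonds of the product. The formal charges on N5 and S4 are gone from the product. In the new ring, C8 stands between the two aryl-bearing carbons, C3 and C2.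

Each reaction energy is taken between the separate, relaxed molecules of the two sides; one set of geometries, optimised at B3LYP-D3(BJ)/def2-SVP, serves both levels; the comparison is of electronic energies in the gas phase. For this step the calculation gives a reaction energy of -80.6 kcal/mol at M06-2X/def2-TZVP and of -87.3 kcal/mol at ωB97M-V/def2-TZVP; the shift is -6.7 kcal/mol. Within the class, over 396 counted steps, the shift has its median at -6.8 kcal/mol; -7.8 kcal/mol to -5.9 kcal/mol holds eight of ten; this step is among those counted and lies inside that span. For a further step of this class, the class's rule gives that step's reaction energy at ωB97M-V/def2-TZVP as the one at M06-2X/def2-TZVP less 6.8 kcal/mol, allowing 1.0 kcal/mol, that span's farthest reach from its median; the margin is on the shift between the two levels alone, not on how accurate either level is. On this step: -80.6 kcal/mol less 6.8 kcal/mol gives -87.4 kcal/mol; the value computed at ωB97M-V/def2-TZVP is -87.3 kcal/mol, 0.1 kcal/mol away, inside the margin.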